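The ring in which the bonds change has five atoms at the saddle point, and the reaction as drawn names them: `N#CC[N:3]=[N+:2]=[N-:8].C/[CH:5]=[CH:6]\C1CCC1>>C[C@@H:5]1[N:8]=[N:2][N:3](CC#N)[C@@H:6]1C1CCC1`.

As drawn, from left to right, this step is a 1,3-dipolar cycloaddition of an azide to an alkene.

Read those atoms from the azide side. N3 is the nitrogen that carries the cyanomethyl group, N2 is the middle nitrogen with the formal positive charge, and N8 is the end nitrogen with the formal negative charge. Across from them stand the two alkene carbons: C5 bears the methyl group and C6 bears the cyclobutyl group.

Which bonds must change? Two bonds form. N3-C6 forms between the substituted nitrogen and the carbon with the cyclobutyl group, and N8-C5 forms between the end nitrogen and the carbon with the methyl group. C6-C5 drops to a single bond. N3-N2 drops to a single bond as well. The product as drawn carries neither formal charge, and C5 and C6 are stereocentres there.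

Where does the energy of this step come from? The saddle point and the minima on both sides were optimised at B3LYP-D3(BJ)/def2-SVP, and every other level here is a single point on those geometries. How high does this saddle point stand above the separated molecules? How far does each other level's number lie from that of the geometry's own level? Unless the sentence names something else, read every energy as electronic energy at B3LYP-D3(BJ)/def2-SVP in the gas phase and every barrier as measured from the separated molecules.

Take the shifts one level at a time. The first single point keeps the basis set of the optimisation and changes the functional. Going from B3LYP-D3(BJ)/def2-SVP to ωB97X-D/def2-SVP//B3LYP-D3(BJ)/def2-SVP, in electronic energy in the gas phase, raises the barrier, counted from the separated molecules, by 4.2 kcal/mol. The second keeps that functional and changes the basis set. Going from B3LYP-D3(BJ)/def2-SVP to ωB97X-D/def2-TZVP//B3LYP-D3(BJ)/def2-SVP, in electronic energy in the gas phase, raises the barrier, counted from the separated molecules, by 8.2 kcal/mol. The third keeps that basis set and changes the functional. Going from B3LYP-D3(BJ)/def2-SVP to ωB97M-V/def2-TZVP//B3LYP-D3(BJ)/def2-SVP, in electronic energy in the gas phase, raises the barrier, counted from the separated molecules, by 6.6 kcal/mol. The fourth brings another functional and another basis set. Going from B3LYP-D3(BJ)/def2-SVP to M06-2X/6-311+G(d,p)//B3LYP-D3(BJ)/def2-SVP, in electronic energy in the gas phase, raises the barrier, counted from the separated molecules, by 5.3 kcal/mol.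

What barrier stands at each level, in the same order? The calculation finds a barrier that comes to 9.8 kcal/mol above the separated molecules, in electronic energy at B3LYP-D3(BJ)/def2-SVP in the gas phase. The first single point brings a barrier that comes to 14.0 kcal/mol above the separated molecules, in electronic energy at ωB97X-D/def2-SVP//B3LYP-D3(BJ)/def2-SVP in the gas phase. The second brings a barrier that comes to 18.0 kcal/mol above the separated molecules, in electronic energy at ωB97X-D/def2-TZVP//B3LYP-D3(BJ)/def2-SVP in the gas phase. The third brings a barrier that comes to 16.4 kcal/mol above the separated molecules, in electronic energy at ωB97M-V/def2-TZVP//B3LYP-D3(BJ)/def2-SVP in the gas phase. The fourth brings a barrier that comes to 15.1 kcal/mol above the separated molecules, in electronic energy at M06-2X/6-311+G(d,p)//B3LYP-D3(BJ)/def2-SVP in the gas phase.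

What lies between the two ends of the path, with the azide and the alkene apart on one side and the product on the other? The geometry's own level comes with a reaction energy of -33.2 kcal/mol between the separate, relaxed molecules of the two sides, in electronic energy at B3LYP-D3(BJ)/def2-SVP in the gas phase. The first single point brings a reaction energy of -40.8 kcal/mol between the separate, relaxed molecules of the two sides, in electronic energy at ωB97X-D/def2-SVP//B3LYP-D3(BJ)/def2-SVP in the gas phase. The second brings a reaction energy of -34.3 kcal/mol between the separate, relaxed molecules of the two sides, in electronic energy at ωB97X-D/def2-TZVP//B3LYP-D3(BJ)/def2-SVP in the gas phase. The third brings a reaction energy of -36.9 kcal/mol between the separate, relaxed molecules of the two sides, in electronic energy at ωB97M-V/def2-TZVP//B3LYP-D3(BJ)/def2-SVP in the gas phase. The fourth brings a reaction energy of -38.3 kcal/mol between the separate, relaxed molecules of the two sides, in electronic energy at M06-2X/6-311+G(d,p)//B3LYP-D3(BJ)/def2-SVP in the gas phase.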